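Question: which bonds change in `C[Si](C)(C)O[C@@H:2]1[CH:4]=[C:6](C(F)(F)F)[O:9]1>>C[Si](C)(C)O/[CH:2]=[CH:4]/[C:6](C(F)(F)F)=[O:9]`, and what does the drawing place at the reacting atoms?

The step drawn here, read from left to right, is a four-electron ring opening of a 2H-oxete.

The bond to be broken is O9-C2, and no pair of atoms becomes newly bonded. The reactant is a four-membered ring of O9, C2, C4 and C6, with a double bond between C4 and C6. C2 is the saturated ring carbon and a stereocentre; it carries one hydrogen and a trimethylsilyloxy group. C4 carries one hydrogen, and C6 carries a trifluoromethyl group. The product is an open chain with its atoms in the order O9, C6, C4, C2. O9-C6 rises to a double bond, the carbonyl of a trifluoromethyl ketone. C6-C4 drops to a single bond. C4-C2 rises to a double bond, and the silyloxy oxygen on C2 and the ketone carbon C6 on C4 stand trans across it. The stereocentre at C2 is gone in the product, where C2 is an alkene carbon.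

A solvent model enters by single points alone, on the geometries optimised in the gas phase; every barrier here is an electronic energy at B3LYP-D3(BJ)/def2-SVP; the zero of every barrier is the reactant at its lowest located minimum. From the gas phase to a conductor-like polarizable continuum model of acetonitrile this step's barrier goes from 8.5 kcal/mol to 5.6 kcal/mol; that makes a shift of -2.9 kcal/mol. In the class as counted, 318 steps, the shift of the barrier has -1.7 kcal/mol as its median and -2.4 kcal/mol to -0.8 kcal/mol as the span of eight in ten; this step is one of the counted; it lies below that span. Should a further step of the class come up, the class's rule gives that step's barrier in the conductor-like model of acetonitrile as the one in the gas phase less 1.7 kcal/mol, plus or minus 0.9 kcal/mol, the farthest that the span runs from its median; no error of a continuum model is in that margin, only the spread of the shift; more than half of the median shift is margin here (0.9 kcal/mol of 1.7 kcal/mol): the direction carries to a further step, the size much less so. Carried out on this step, the rule gives 8.5 kcal/mol less 1.7 kcal/mol, that is 6.8 kcal/mol, while the conductor-like model of acetonitrile gives 5.6 kcal/mol, so that 1.2 kcal/mol lies between the two, outside the margin; without the 1.7 kcal/mol of the rule the gap is 2.9 kcal/mol.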